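The bonds to be made and broken can be named by their atom labels once the reaction stands in view: `C[C:5](C)=[S+:7][O-:2].C[C:4]#[C:1]c1ccc(Br)cc1>>C[C:5]1(C)[S:7][O:2][C:4](C)=[C:1]1c1ccc(Br)cc1`. The step drawn here, read from left to right, is a 1,3-dipolar cycloaddition of a sulfine (a thiocarbonyl oxide) to an alkyne.

What are the two molecules? The sulfine is a chain of three heavy atoms: C5 is doubly bonded to S7, and S7 is singly bonded to O2. The formal positive charge stands on S7 and the formal negative charge on O2. C5 carries two methyl groups and no hydrogen. In the alkyne, C1 is triply bonded to C4. C4 carries a methyl group, and C1 carries a phenyl ring with a bromine para to the alkyne.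

Which bonds are made? Two bonds form. C5-C1 forms between the carbon end of the sulfine and the alkyne carbon that bears the aryl ring. O2-C4 forms between the oxygen end of the sulfine and the alkyne carbon that bears the methyl group.

Which bonds are given up? No bond is drawn as breaking outright. C5-S7 drops to a single bond. C1-C4, a triple bond in the alkyne, is a double bond in the product. S7 and O2 are joined by a single line on both sides of the arrow.

What is new in the product? A five-membered ring of C5, S7, O2, C4 and C1 has closed, and it holds no formal charges. C5 is now a ring carbon with four single bonds, two of them to its methyl groups. C4 bears O2 and its methyl group, and C1 bears C5 and the aryl ring.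

Both barriers are electronic energies in the gas phase, counted from the complex of the two partners, on geometries from B3LYP-D3(BJ)/def2-SVP. At B3LYP/def2-SVP this step's barrier is 25.7 kcal/mol, at B3LYP-D3(BJ)/def2-SVP 23.9 kcal/mol: a move by -1.8 kcal/mol. That move has a median of -2.6 kcal/mol in its class (42 steps computed alike) and runs from -4.0 kcal/mol to -1.8 kcal/mol in eight of ten: this step lies at the upper edge of that span. The barrier at B3LYP/def2-SVP with the class's median added came within 1.4 kcal/mol of the barrier at B3LYP-D3(BJ)/def2-SVP in eight of ten or more of these steps: allow for as much on a next step of the class. This step's own sum, 23.1 kcal/mol, misses its barrier at B3LYP-D3(BJ)/def2-SVP by 0.8 kcal/mol: within the allowance; with nothing added the two barriers lie 1.8 kcal/mol apart; this step is one of the 42 steps counted.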